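Which groups sit at the reacting atoms of `COC(=O)C[S@@:8](=O)[O:5][CH2:9][CH:3]=[CH2:7]>>COC(=O)C[S@:8](=O)([CH2:7][CH:3]=[CH2:9])=[O:5]`? The sulfur S8 carries an oxo oxygen, a methylene group bearing the methyl ester, and O5. O5 joins S8 to the allyl chain at its methylene end, C9; C9 is bonded to C3, and C3 is double-bonded to the terminal methylene C7.

As drawn, from left to right, this step is a [2,3] rearrangement of an allyl sulfinate to an allyl sulfone.

Which bonds change, and between which atoms? C7-S8 forms, joining the terminal alkene carbon to sulfur, and C9-O5 breaks. C3-C9 rises to a double bond, C7-C3 drops to a single bond, and O5-S8 rises to a double bond. At the saddle point the reacting atoms S8, O5, C9, C3 and C7 form a ring of five atoms.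

What is new in the product? In `[CH2:9]=[CH:3][CH2:7][S:8](=O)(=[O:5])CC(=O)OC`, S8 bears two doubly bonded oxygens and two carbons, and the allyl chain hangs from it by C7, with C9 as its terminal methylene.

Geometries from B3LYP-D3(BJ)/def2-SVP; on them electronic energies in the gas phase, barriers from the reactant at its lowest located minimum.

From B3LYP-D3(BJ)/def2-SVP to ωB97M-V/def2-TZVP this step's barrier goes from 35.4 kcal/mol to 35.6 kcal/mol: by +0.2 kcal/mol. The 38 steps of its class computed alike show +0.7 kcal/mol in the median for that change, eight of ten between -0.4 kcal/mol and +1.3 kcal/mol: this step lies inside that span. The class's median move, +0.7 kcal/mol, is smaller than the allowance, so it is the allowance that counts; what carries over to a next step computed alike is the barrier at B3LYP-D3(BJ)/def2-SVP plus the class's median, with an allowance of 1.1 kcal/mol, as an estimate of the barrier at ωB97M-V/def2-TZVP: the sum lay that near in eight of ten or more of the steps counted. This step's own barriers, 35.4 kcal/mol at B3LYP-D3(BJ)/def2-SVP and 35.6 kcal/mol at ωB97M-V/def2-TZVP, differ by 0.2 kcal/mol; the sum with the median, 36.1 kcal/mol, is 0.5 kcal/mol off, within the allowance; here the barrier at B3LYP-D3(BJ)/def2-SVP taken as it is lies nearer than the sum. The 38 steps counted include this step.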